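A: On seeing `N[C:8](N)([C:7](=O)O)[CH2:5][NH2:3]`, the forecaster thought of a four-centre fragmentation. It pictured N3, C5, C8 and C7 as a small ring at the saddle point, and it expected a cost for that.

B: Let me read the drawing myself. In the reactant C8 bears two amino groups, the carboxyl carbon C7 and the methylene carbon C5. C5 bears N3. The products are `N[C:8](N)=[CH2:5]` and `O=[C:7](O)[NH2:3]`.

A: So between the two pictures C7-N3 forms. C8-C7 breaks and C5-N3 breaks. C8-C5 rises to a double bond.

B: What did the forecaster weigh against the cost of the ring?

A: The forecaster reasoned that the lone pair on N3 should make it a good nucleophile toward C7. It thought that the carbonyl oxygen could accept developing negative charge. The forecaster argued that the two amino groups on C8 would stabilise the developing double bond, and that they would help to polarise C8-C7. Even so, the forecaster held that the four-centre geometry would set the size of the barrier.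

B: And the geometry?

A: The forecaster expected both breaking bonds to be stretched, since it thought the new bond would be only partly made. It guessed C8-C7 to be the longer of the two, because it judged the cleavage next to the aminated carbon to be further along. The forecaster concluded that the transition state would sit centrally between the two sides.

B: Then the lengths that the calculation gives.

A: The saddle point shows 1.56 Å for C7-N3 and 2.04 Å for C8-C7 and 1.91 Å for C5-N3 at the transition state.

B: And the bonding there? Define the terms.

A: Gladly: by bond order is meant the Wiberg bond order in the IAO basis, by charge the IAO charge, at B3LYP-D3(BJ)/def2-SVP on the data set's geometries. The calculation gives a bond order of 0.79 for C7-N3 at the transition state, and a bond order of 1.27 for C8-C5. For the two breaking bonds, the bond order of C5-N3 at the transition state, 0.50, is larger than that of C8-C7, 0.36.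

B: How far has each come?

A: By the calculation, C7-N3 has made 67% of its change in bond order at the transition state, C8-C7 has made 59% of its change in bond order, and C5-N3 has made 52% of its change in bond order. As a mean, on average the three forming and breaking bonds stand at 59% of their change in bond order.

B: Now the energies. Under which convention?

A: Note that what follows is electronic energy at B3LYP-D3/TZVP in the gas phase wherever nothing else is named, with each barrier counted from the reactant as the data set optimised it on its own. The energies are the RGD1 data set's own, at B3LYP-D3/TZVP; the set assigned the saddle point to this reaction with a trained classifier and reports no path followed from it at a DFT level; bond orders and charges are ours, at B3LYP-D3(BJ)/def2-SVP on the data set's geometries. The calculation gives a barrier of 66.1 kcal/mol in electronic energy at B3LYP-D3/TZVP in the gas phase (above the reactant as the data set optimised it on its own).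

B: And the two sides against each other?

A: The calculation gives a reaction energy of 6.3 kcal/mol in electronic energy at B3LYP-D3/TZVP in the gas phase (between the molecules of the two sides, each as the data set optimised it on its own). For the back reaction it gives a 59.9 kcal/mol reverse barrier in electronic energy at B3LYP-D3/TZVP in the gas phase (above the separate products, each as the data set optimised it on its own).

B: Go through the guesses one at a time. The barrier?

A: On the barrier, the blind forecast of 55.0 kcal/mol for the barrier in electronic energy at B3LYP-D3/TZVP in the gas phase (above the reactant as the data set optimised it on its own) came out 11.1 kcal/mol too low.

B: The carbon-carbon bond?

A: On that length, the blind forecast of 2.10 Å for C8-C7 at the transition state came out 0.06 Å too long, which counts as a hit.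

B: The carbon-nitrogen bond that breaks?

A: There, the forecast of 2.00 Å for C5-N3 came out 0.09 Å too long, which counts as a hit.

B: And the position of the saddle point?

A: On that, the blind forecast that the transition state would be central holds: the transition state is central.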